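Look at what sits on the reacting atoms in `Cc1cccc([C:6]#[N+:1][S-:7])c1.C[CH:2]=[CH2:5]>>Cc1cccc([C:6]2=[N:1][S:7][C@@H:2](C)[CH2:5]2)c1`. As drawn, from left to right, this step is a 1,3-dipolar cycloaddition of a nitrile sulfide to an alkene. C6 of the nitrile sulfide carries a benzene ring, and that ring has a methyl group meta to C6. C6 is triple-bonded to N1, which bears a formal plus charge, and N1 is joined to S7, the end atom, which bears a formal minus charge. In the alkene, C2 carries a methyl group and one hydrogen, and C5 is a methylene end with two hydrogens. Two bonds form: C6-C5 and S7-C2. C5-C2 drops to a single bond, and C6-N1, drawn triple in the reactant, is drawn double in the product. The product carries no formal charges. It has a five-membered ring holding three carbons, one nitrogen and one sulfur. C2 is a stereocentre in the product, bonded to S7, C5, its methyl group and one hydrogen, and the drawing gives one configuration of it.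

No structure was relaxed in a solvent model: each such model acts on the gas-phase geometries as they are; a barrier is counted from the separated molecules; all barriers rest on electronic energies from B3LYP-D3(BJ)/def2-SVP. In the gas phase this step's barrier is 5.2 kcal/mol; in a conductor-like polarizable continuum model of acetonitrile it is 7.5 kcal/mol, a shift of +2.3 kcal/mol with the change of medium. Among the steps counted for the class, 570 in all, eight of ten shifts lie from +1.7 kcal/mol to +4.4 kcal/mol, around a median of +2.6 kcal/mol; this step, itself counted, lies within that span. For a further step that belongs to this class, the class's rule gives that step's barrier in the conductor-like model of acetonitrile as the one in the gas phase plus 2.6 kcal/mol, plus or minus 1.8 kcal/mol, the farthest that the span runs from its median; the margin is as wide as the shift scatters in the class and says nothing of a model's accuracy; more than half of the median shift is margin here (1.8 kcal/mol of 2.6 kcal/mol): the direction carries to a further step, the size much less so. With this step's own numbers the rule reads 5.2 kcal/mol plus 2.6 kcal/mol, or 7.8 kcal/mol; in the conductor-like model of acetonitrile the calculation finds 7.5 kcal/mol; the two lie 0.3 kcal/mol apart, inside the margin; the barrier in the gas phase, left as it is, lies 2.3 kcal/mol from the value computed in the conductor-like model of acetonitrile.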